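`C[CH:8]=[C:1]=O.C[Si](C)(C)CC[CH:6]=[O:5]>>C[Si](C)(C)CC[C@@H:6]1[C@@H:8](C)[C:1](=O)[O:5]1`

`O=[C:1]=[CH:8]F.C[Si](C)(C)CC[CH:6]=[O:5]>>C[Si](C)(C)CC[C@H:6]1[C@H:8](F)[C:1](=O)[O:5]1`

The two reactions shown share their class: either one, taken from left to right as drawn, is a [2+2] cycloaddition of a ketene with a carbonyl compound to a beta-lactone.

The methyl member and the fluoro member have the same aldehyde on the left-hand side, `C[Si](C)(C)CC[CH:6]=[O:5]`, whose carbonyl carbon C6 and carbonyl oxygen O5 stand at the end of a two-carbon chain carrying a trimethylsilyl group. Beside it stands the ketene: `C[CH:8]=[C:1]=O` in the methyl member and `O=[C:1]=[CH:8]F` in the fluoro member. In each ketene, C8 is double-bonded to C1, and C1 is double-bonded to its own oxygen. The right-hand side of each reaction holds one molecule: `C[C@H:8]1[C:1](=O)[O:5][C@@H:6]1CC[Si](C)(C)C` for the methyl member and `C[Si](C)(C)CC[C@@H:6]1[O:5][C:1](=O)[C@H:8]1F` for the fluoro member. Each of these molecules contains a four-membered ring. In that ring, C6 is joined to C8, C8 to C1, C1 to O5, and O5 to C6. The right-hand side has two new bonds, C8-C6 and C1-O5, which are absent on the left-hand side. The double bonds C8-C1 and C6-O5 are gone: each drops to a single bond. The one group that is changed stands on C8: a methyl group in the methyl member, a fluorine atom in the fluoro member. On both sides it sits directly on C8, an atom whose bonds change; on the right-hand side, C8 is the ring atom between C6 and C1.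

Reaction energies are ranked with their signs, the more negative being the lower, and not ranked at 1.0 kcal/mol or less apart; what is compared throughout is the electronic reaction energy in the gas phase; the four numbers rest on the structures optimised at B3LYP-D3(BJ)/def2-SVP; one definition serves both members: right-hand side less left-hand side, taken between the separate, relaxed molecules of the two sides.

The methyl member's reaction energy at B3LYP-D3(BJ)/def2-SVP amounts to -34.3 kcal/mol, the fluoro member's to -44.6 kcal/mol: the fluoro member is lower in reaction energy by 10.3 kcal/mol.

The reaction energies at ωB97M-V/def2-TZVP are -36.0 kcal/mol (the methyl member) and -46.5 kcal/mol (the fluoro member); the fluoro member's reaction energy is the lower of the two, by 10.5 kcal/mol.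

The difference, the fluoro member's reaction energy less the methyl member's, is itself a reaction energy: that of a formal exchange, the fluoro member's reaction run forwards and the methyl member's run backwards.

The shifts from B3LYP-D3(BJ)/def2-SVP to ωB97M-V/def2-TZVP are -1.7 kcal/mol (the methyl member) and -1.9 kcal/mol (the fluoro member); that takes the difference from -10.3 kcal/mol to -10.5 kcal/mol: a change of 0.2 kcal/mol.

For this class the count runs over 461 pairs, which draw on 357 reactions: the median sizes are 0.8 kcal/mol for the shift of a reaction energy and 0.4 kcal/mol for the change of a difference; in eight pairs out of ten the change stays at 0.9 kcal/mol or less; of 393 pairs with a lower member at B3LYP-D3(BJ)/def2-SVP, that member is still the lower at ωB97M-V/def2-TZVP in 382, the other one in none, and the call is too close in 11; this pair was itself counted.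

For a pair of the class that was not counted, take the difference at ωB97M-V/def2-TZVP to be its value at B3LYP-D3(BJ)/def2-SVP: within 0.9 kcal/mol of that value eight times out of ten; the ranking is kept in 382 of 393 ranked pairs; the 0.4 kcal/mol of a difference compares with 0.8 kcal/mol for a reaction energy on its own: at least double; what is measured is the change of level, not the error of either level.

In this pair the difference changes by 0.2 kcal/mol, within the rule's 0.9 kcal/mol; and the fluoro member keeps the lower reaction energy from B3LYP-D3(BJ)/def2-SVP to ωB97M-V/def2-TZVP.

How often such an estimate holds was counted on some computed cases of the class; for further cases it may hold less often.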